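`COC(=O)[C:5]1=[C:2](OC(C)(C)C)[O:6][C:9](=[O:7])[C:3]1=[O:8]`

The question is which bonds change in the step below, between which labelled atoms, and how the calculated result for this step stands in its class.

A methyl ester group sits on C5, joined through its carbonyl carbon, and a tert-butoxy group sits on C2, joined through its oxygen, in the reaction as drawn: `COC(=O)[C:5]1=[C:2](OC(C)(C)C)[O:6][C:9](=[O:7])[C:3]1=[O:8]>>COC(=O)[C:5]([C:2](OC(C)(C)C)=[O:6])=[C:3]=[O:8].[C-:9]#[O+:7]`. The step drawn here, read from left to right, is a loss of carbon monoxide from a furan-2,3-dione to an alpha-oxoketene.

The reactant holds a five-membered ring with two carbonyl groups in it. Its ring runs from C5 through C2, O6, C9 and C3 back to C5. C5 and C2 share a double bond. O6 is the ring oxygen, bonded to C2 and C9. C9 carries O7 as a carbonyl oxygen, C3 carries O8 in the same way, and C9 and C3 are bonded to each other.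

The product side holds two molecules. One is carbon monoxide, made of C9 and O7 alone, with a formal negative charge on C9 and a formal positive charge on O7. The other is the alpha-oxoketene, an open chain in which C5 carries the methyl ester group, the ketene carbon C3 with its oxygen O8, and C2, now a carbonyl carbon that holds O6 and the tert-butoxy group.

Two bonds break: O6-C9 and C9-C3. No bond forms between atoms that were apart in the reactant. O6-C2 rises to a double bond. C3-C5 rises to a double bond. C5-C2 drops to a single bond. C9-O7, a double bond in the reactant, is a triple bond in carbon monoxide.

Both levels are run on one set of geometries, from B3LYP-D3(BJ)/def2-SVP; electronic energies in the gas phase are used throughout; reaction energies are differences between the separate, relaxed molecules of the two sides. This step's reaction energy reads 6.9 kcal/mol at B3LYP/def2-SVP and 10.1 kcal/mol at B3LYP-D3(BJ)/def2-SVP; that is a shift of +3.2 kcal/mol. Among the 350 steps counted for this class, the same change of level shifts the reaction energy by +3.0 kcal/mol in the median, by +2.6 kcal/mol to +3.2 kcal/mol in eight of ten; this step, one of those counted, lies at the upper end of that span. For a further step of this class, the reaction energy at B3LYP-D3(BJ)/def2-SVP is estimated as the one at B3LYP/def2-SVP plus 3.0 kcal/mol, usually to within 0.4 kcal/mol (how far the span above reaches from its median); it is the shift's spread that the margin measures: how near either level comes to the true value is another matter. This step by the rule: 6.9 kcal/mol plus 3.0 kcal/mol comes to 9.9 kcal/mol; at B3LYP-D3(BJ)/def2-SVP the calculation gives 10.1 kcal/mol; 0.2 kcal/mol apart, inside the margin.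

How often such an estimate holds was counted on some computed cases of the class; for further cases it may hold less often.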